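Consider the rearrangement `C=[C:2](C)[C@:5](C)(O)[C:9](O)=[C:3]=O>>C=[C:2](C)[C:3](=O)/[C:9](O)=[C:5](\C)O`, in which a single molecule gives a single molecule. How high is the barrier, and how long are C5-C2 and C3-C2 at the transition state? For the convention of the answer, energies are given in electronic energy at B3LYP-D3/TZVP in the gas phase, unless something else is named, and a barrier is counted from the reactant as the data set optimised it on its own. The energies are the RGD1 data set's own, at B3LYP-D3/TZVP; the set assigned the saddle point to this reaction with a trained classifier and reports no path followed from it at a DFT level; bond orders and charges are ours, at B3LYP-D3(BJ)/def2-SVP on the data set's geometries. The data set lists this step in the opposite direction: the side told here as the reactant is the one that it lists as the product, and the barrier told here is counted from the data set's own energies of the saddle point and of that side.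

What does the reactant look like? C5 is a carbon with four different neighbours: a methyl group, a hydroxyl group, the alkenyl carbon C2 and the carbon C9. C2 belongs to an isopropenyl group, so it also bears a methyl group and a terminal methylene. C9 bears a hydroxyl group and is doubly bonded to C3, and C3 in turn is doubly bonded to oxygen. C3 has only these two neighbours.

What is different in the product? C2 keeps its methyl group and its methylene, but its third neighbour is now C3, which has become a ketone carbon with three neighbours. C5 has given up the isopropenyl group and is drawn with a double bond to C9, so that both C9 and C5 carry a hydroxyl group on one alkene.

Which bonds change, then? C5-C2 breaks. C3-C2 forms. In the drawn structures C9-C3 drops to a single bond and C9-C5 rises to a double bond. No hydrogen changes its place, and the oxygen atoms keep their partners.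

What kind of transition state does this call for? The isopropenyl group changes its attachment from C5 to C3, and these two carbons are both bonded to C9. C2, C5, C9 and C3 thus make up a ring of four atoms at the saddle point, with C2 held between the carbon that it leaves and the carbon that it joins.

How long are the two bonds to C2 in that ring? The calculation gives 1.99 Å for C5-C2 and 1.76 Å for C3-C2 at the transition state.

How much bonding do these distances stand for? Here by bond order is meant the Wiberg bond order in the IAO basis, by charge the IAO charge, at B3LYP-D3(BJ)/def2-SVP on the data set's geometries. The calculation gives a C5-C2 bond order of 0.47 at the transition state and a C3-C2 bond order of 0.60. On each bond's share of its change: C5-C2 has made 52% of its change in bond order, and C3-C2 has made 60% of its change in bond order.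

What of the two bonds within the ring that only change their order? The calculation gives a C9-C3 bond order of 1.44 and a C9-C5 bond order of 1.06.

Where does the saddle point stand between the two sides? On the calculated bond orders, the saddle point is central.

How high is the climb to this four-membered ring? The calculation gives a barrier in electronic energy at B3LYP-D3/TZVP in the gas phase (above the reactant as the data set optimised it on its own) that comes to 44.5 kcal/mol.

How do the two sides compare in energy? The calculation gives a -19.8 kcal/mol reaction energy in electronic energy at B3LYP-D3/TZVP in the gas phase (between the molecules of the two sides, each as the data set optimised it on its own).

What does the way back cost? For the reverse reaction the calculation gives a reverse barrier in electronic energy at B3LYP-D3/TZVP in the gas phase (above the product as the data set optimised it on its own) that comes to 64.3 kcal/mol.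

Answer: a barrier of 44.5 kcal/mol in electronic energy at B3LYP-D3/TZVP in the gas phase (above the reactant as the data set optimised it on its own); C5-C2 at 1.99 Å and C3-C2 at 1.76 Å at the transition state.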